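The groups on the reacting atoms can be read from the drawn reaction, `Brc1ccc([C:5]#[N+:3][S-:7])cc1.CS[CH:4]=[CH2:6]>>CS[C@@H:4]1[C:5](c2ccc(Br)cc2)=[N:3][S:7][CH2:6]1`. C5 carries a phenyl ring with bromine para to the point of attachment, and it is triply bonded to N3. N3 bears a formal positive charge and is singly bonded to S7, which bears a formal negative charge, so this reactant is a nitrile sulfide, with C5 and S7 as the two ends of a three-atom chain. In the other reactant, methyl vinyl sulfide, C4 and C6 share a double bond. C4 carries one hydrogen and the sulfur of a methylthio group, and C6 is the methylene end. Each reactant thus offers two ends, and two pairings of those ends are possible: the drawn product has C5 joined to C4 and S7 joined to C6. The three-atom chain and the two vinyl carbons now make up one ring of five atoms, closed by the new bonds C5-C4 and S7-C6. C5-N3 drops to a double bond, and C4-C6 drops to a single bond. The nitrogen-sulfur bond stays in place, so S7 ends up with N3 and C6 as neighbours, and both formal charges are gone from the drawing. C5 keeps its aryl ring. C4 now has four different neighbours and is a stereocentre, drawn in one configuration, while C6 has become a ring methylene. Every atom of both reactants is found in the product, and no bond breaks outright. How high is the saddle point of this ring closure? Each number in a solvent rests on single points at the gas-phase geometries, in electronic energy at B3LYP-D3(BJ)/def2-SVP, and is set against the gas phase; the barrier is counted from the complex of the two partners; up to 0.5 kcal/mol counts as about the same. For this step the calculation finds a barrier of 15.3 kcal/mol in the gas phase. For acetonitrile, the conductor-like model raises the barrier by 1.4 kcal/mol; SMD raises it by 1.5 kcal/mol. For toluene, the conductor-like model raises the barrier by 0.7 kcal/mol; SMD raises it by 1.0 kcal/mol. Acetonitrile leaves the barrier 0.7 kcal/mol above where toluene leaves it, both in the conductor-like model. By charge is meant the IAO charge. The labelled atoms are N3, C5 and S7 of the nitrile sulfide and C4 and C6 of the vinyl group; at them C5-C4 and S7-C6 form, C5-N3 drops to a double bond and C4-C6 drops to a single bond. At the transition state the labelled atoms bear about as much charge, signs aside, as at the reactant end of the path. Of every 100 steps computed alike whose labelled atoms bear about as much charge, signs aside, at the transition state, acetonitrile in the conductor-like model lowers the barrier in 46, leaves it about the same in 36 and raises it in 18: this step is one of the 18 with the higher barrier; in SMD acetonitrile raises this step's barrier.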